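Exam question: how high is the barrier of the step `C/[CH:9]=[NH+:2]\[C-:7](C)O.C[CH3:5]>>C[CH:9]([NH:2][CH:7](C)O)[CH2:5]C` at each level of theory used for it?

At the saddle point the reacting atoms form a ring of five atoms: C7, N2, C9, C5 and H5. The drawn structures say what has to happen among them. One reactant has a methyl group on C9, and C9 is doubly bonded to N2, which bears a hydrogen and the positive formal charge. N2 is singly bonded to C7, which bears the negative formal charge, a methyl group and a hydroxyl group. The other reactant is ethane, and H5 sits on its carbon C5. In the same step, the C5-H5 bond breaks, the C7-H5 bond forms, the C9-C5 bond forms and the C9-N2 bond drops to a single bond. The product `C[CH2:5][CH:9](C)[NH:2][CH:7](C)O` carries no formal charge. Its C9 holds a methyl group, an ethyl group and N2, and its C7 holds the former H5, a methyl group, a hydroxyl group and N2.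

The saddle point and the minima on both sides were optimised at B3LYP-D3(BJ)/def2-SVP. Three other levels enter as single points on those geometries: B3LYP/def2-SVP, M06-2X/def2-TZVP and ωB97M-V/def2-TZVP. What barrier does each of them give? And how far, and in which direction, does each stand from the geometry's own level?

For the answer, energies are given in electronic energy at B3LYP-D3(BJ)/def2-SVP in the gas phase, unless something else is named, and a barrier is counted from the separated molecules. The geometry's own level yields a barrier in electronic energy above the separated molecules at B3LYP-D3(BJ)/def2-SVP in the gas phase that comes to 29.7 kcal/mol. For the first single point, the calculation gives a barrier in electronic energy above the separated molecules at B3LYP/def2-SVP//B3LYP-D3(BJ)/def2-SVP in the gas phase that comes to 36.1 kcal/mol. The second single point returns a barrier in electronic energy above the separated molecules at M06-2X/def2-TZVP//B3LYP-D3(BJ)/def2-SVP in the gas phase that comes to 32.7 kcal/mol. The third brings a barrier in electronic energy above the separated molecules at ωB97M-V/def2-TZVP//B3LYP-D3(BJ)/def2-SVP in the gas phase that comes to 31.1 kcal/mol.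

Now the shifts against the geometry's own level, in the same order. For the first single point, in electronic energy in the gas phase, the change from B3LYP-D3(BJ)/def2-SVP to B3LYP/def2-SVP//B3LYP-D3(BJ)/def2-SVP raises the barrier, counted from the separated molecules, by 6.4 kcal/mol. For the second, in electronic energy in the gas phase, the change from B3LYP-D3(BJ)/def2-SVP to M06-2X/def2-TZVP//B3LYP-D3(BJ)/def2-SVP raises the barrier, counted from the separated molecules, by 3.0 kcal/mol. For the third, in electronic energy in the gas phase, the change from B3LYP-D3(BJ)/def2-SVP to ωB97M-V/def2-TZVP//B3LYP-D3(BJ)/def2-SVP raises the barrier, counted from the separated molecules, by 1.4 kcal/mol.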